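`COC(=O)[C:7](C)=[N+:1]=[N-:6].COC[C:8]#[N:4]`

Notes to self on this ring-forming series. One position varies here, the group on C8, and four groups are tried there: methoxymethyl, trifluoromethyl, 1,3-dioxolan-2-yl and propyl. Everything else stays put. The molecule `COC(=O)[C:7](C)=[N+:1]=[N-:6]` is the same partner in every member, with its ester group and a methyl group on C7 and the two nitrogens N1 and N6 in a row behind it. The other partner carries a cyano group, and the varied group hangs on its carbon C8: `COCC#N`, `N#CC(F)(F)F`, `N#CC1OCCO1`, `CCCC#N`.

Drawn out for the methoxymethyl member, with labels on the reacting atoms: `COC(=O)[C:7](C)=[N+:1]=[N-:6].COC[C:8]#[N:4]>>COC[C:8]1=[N:4][N:6]=[N:1][C@:7]1(C)C(=O)OC`.

Reading the arrow: two bonds form, C7-C8 and N6-N4, and all four members share them. C7-N1 drops to a single bond, and C8-N4 drops from a triple to a double bond. N4 stays bonded to C8, and N1 stays bonded to N6 and C7, so the product holds a ring of five atoms: C7, N1, N6, N4, C8. At the transition state the reacting atoms form a ring of five atoms as well, in every member.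

What differs sits right on a reacting atom. C8 is the carbon that takes the new bond to C7, and the varied group is attached directly to it. In all four the atom attached to C8 is a carbon, and what that carbon carries sorts the members. In the trifluoromethyl member it bears three fluorines, in the 1,3-dioxolan-2-yl member two ring oxygens, in the methoxymethyl member one oxygen, and in the propyl member only carbon and hydrogen.

Open questions for later me: how high is the barrier in each member, and what changes along with it? How far have the two new bonds come at the transition state? Where does the charge sit?

Before any energy, the convention: unless something else is named, an energy here is an electronic energy at ωB97M-V/def2-TZVP on geometries from B3LYP-D3(BJ)/def2-SVP in the gas phase and a barrier is counted from the separated molecules.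

How high, then? In the calculation, in rising order of the barrier in electronic energy above the separated molecules at ωB97M-V/def2-TZVP//B3LYP-D3(BJ)/def2-SVP in the gas phase: the trifluoromethyl member, 15.9 kcal/mol; the 1,3-dioxolan-2-yl member, 19.4 kcal/mol; the methoxymethyl member, 22.5 kcal/mol; the propyl member, 24.4 kcal/mol.

First candidate: the whole step, start to finish. Here in rising order of the reaction energy in electronic energy between the separate, relaxed molecules of the two sides at ωB97M-V/def2-TZVP//B3LYP-D3(BJ)/def2-SVP in the gas phase: the trifluoromethyl member, -15.0 kcal/mol; the 1,3-dioxolan-2-yl member, -13.1 kcal/mol; the methoxymethyl member, -9.9 kcal/mol; the propyl member, -7.1 kcal/mol.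

Does the reaction energy go along with the barrier here?

Among the four members, the reaction energy between the separate, relaxed molecules of the two sides rises with the barrier in electronic energy above the separated molecules at ωB97M-V/def2-TZVP//B3LYP-D3(BJ)/def2-SVP in the gas phase.

Next stop, the transition states themselves. Convention for the rest of these notes: the charges are IAO charges and the bond orders are of Wiberg's kind, in the IAO basis, at B3LYP-D3(BJ)/def2-SVP.

On where the saddle point stands along the path, the transition state is early in all four members. Which of the two new bonds has come further? C7-C8 has covered 45% of the way to its product bond order at the transition state of the trifluoromethyl member, and N6-N4 has covered 28% of the way to its product bond order. At the transition state of the trifluoromethyl member, C7-C8 is further along than N6-N4. C7-C8 has covered 47% of the way to its product bond order at the transition state of the 1,3-dioxolan-2-yl member, and N6-N4 has covered 30% of the way to its product bond order. Likewise, at the transition state of the 1,3-dioxolan-2-yl member, N6-N4 is less advanced than C7-C8. Two members remain. C7-C8 has covered 47% of the way to its product bond order at the transition state of the methoxymethyl member, and N6-N4 has covered 32% of the way to its product bond order. C7-C8 has covered 46% of the way to its product bond order at the transition state of the propyl member, and N6-N4 has covered 32% of the way to its product bond order.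

Charges next. In rising order of the charge on N4 at the transition state: the 1,3-dioxolan-2-yl member, -0.30 e, and the methoxymethyl member, -0.30 e, and the propyl member, -0.30 e, about the same; the trifluoromethyl member, -0.26 e. The atom that carries the varied group is the one to look at now. The optimised structures have C8 with a charge of 0.01 e at the transition state of the trifluoromethyl member and C8 with a charge of 0.04 e at the transition state of the 1,3-dioxolan-2-yl member. The other two have C8 with a charge of 0.06 e at the transition state of the methoxymethyl member and C8 with a charge of 0.09 e at the transition state of the propyl member.

Does the charge on C8 go along with the barrier here?

Among the four members, in every pair that differs in both, the lower barrier in electronic energy above the separated molecules at ωB97M-V/def2-TZVP//B3LYP-D3(BJ)/def2-SVP in the gas phase goes with the less positive charge on C8 at the transition state; in one further pair the barrier differs though that charge does not.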